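Start with what sits where in the drawing: `CS(=O)(=O)[C:5]([CH:2]=[CH2:7])=[CH2:1].C[C:9](C(=O)C(F)(F)F)=[CH2:6]>>CS(=O)(=O)[C:5]1=[CH:2][CH2:7][C@:9](C)(C(=O)C(F)(F)F)[CH2:6][CH2:1]1`. In `[CH2:7]=[CH:2][C:5](=[CH2:1])S(C)(=O)=O` the methyl sulfone group sits on C5. C5 also carries the methylene end C1 and, through C2, the methylene end C7. In `[CH2:6]=[C:9](C)C(=O)C(F)(F)F` C9 carries a methyl group and the trifluoroacetyl group, and its double bond runs to the methylene end C6. Two bonds form: C7-C9 forms at one end, and C1-C6 forms at the other. C2-C5 rises to a double bond. C7-C2 drops to a single bond, C5-C1 drops to a single bond, and C9-C6 drops to a single bond. As drawn, from left to right, this step is a Diels-Alder reaction.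

At the saddle point the reacting atoms form a ring of six atoms, and the transition state is endo, with the trifluoroacetyl group as the reference group. The saddle point and the minima on both sides were optimised at B3LYP-D3(BJ)/def2-SVP, and every other level here is a single point on those geometries. What happens to the barrier when those structures are read at another level? In which direction, and by how much? The level is B3LYP-D3(BJ)/def2-SVP in the gas phase, the energies are given in electronic energy and a barrier is counted from the separated molecules, unless something else is named.

I take the shifts first, one family of names at a time. Going from B3LYP-D3(BJ)/def2-SVP to B3LYP/6-31G(d)//B3LYP-D3(BJ)/def2-SVP, in electronic energy in the gas phase, raises the barrier, counted from the separated molecules, by 10.7 kcal/mol. Keeping that family of names and changing the basis set, going from B3LYP-D3(BJ)/def2-SVP to B3LYP/def2-SVP//B3LYP-D3(BJ)/def2-SVP, in electronic energy in the gas phase, raises the barrier, counted from the separated molecules, by 11.0 kcal/mol. A second family of names comes next, and going from B3LYP-D3(BJ)/def2-SVP to M06-2X/6-311+G(d,p)//B3LYP-D3(BJ)/def2-SVP, in electronic energy in the gas phase, raises the barrier, counted from the separated molecules, by 5.4 kcal/mol. With the other basis set of that family, going from B3LYP-D3(BJ)/def2-SVP to M06-2X/6-31G(d)//B3LYP-D3(BJ)/def2-SVP, in electronic energy in the gas phase, raises the barrier, counted from the separated molecules, by 3.8 kcal/mol. The third family has one member here, and going from B3LYP-D3(BJ)/def2-SVP to ωB97X-D/def2-TZVP//B3LYP-D3(BJ)/def2-SVP, in electronic energy in the gas phase, raises the barrier, counted from the separated molecules, by 8.5 kcal/mol.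

Now the barriers themselves, in the same order of levels, with the geometry's own level at the head. The barrier in electronic energy above the separated molecules in the gas phase, always with the saddle point and the minima on both sides as optimised at B3LYP-D3(BJ)/def2-SVP, comes to 4.6 kcal/mol at B3LYP-D3(BJ)/def2-SVP, 15.3 kcal/mol at B3LYP/6-31G(d), 15.6 kcal/mol at B3LYP/def2-SVP, 10.0 kcal/mol at M06-2X/6-311+G(d,p), 8.4 kcal/mol at M06-2X/6-31G(d) and 13.1 kcal/mol at ωB97X-D/def2-TZVP.

One question remains for the whole step: how much energy lies between the two sides at each level? The geometry's own level has a reaction energy that comes to -45.7 kcal/mol in electronic energy between the separate, relaxed molecules of the two sides at B3LYP-D3(BJ)/def2-SVP in the gas phase. In the first family of names, the calculation shows a reaction energy that comes to -36.6 kcal/mol in electronic energy between the separate, relaxed molecules of the two sides at B3LYP/6-31G(d)//B3LYP-D3(BJ)/def2-SVP in the gas phase, and beside it stands a reaction energy that comes to -36.7 kcal/mol in electronic energy between the separate, relaxed molecules of the two sides at B3LYP/def2-SVP//B3LYP-D3(BJ)/def2-SVP in the gas phase. The second family brings a reaction energy that comes to -47.1 kcal/mol in electronic energy between the separate, relaxed molecules of the two sides at M06-2X/6-311+G(d,p)//B3LYP-D3(BJ)/def2-SVP in the gas phase, and then a reaction energy that comes to -51.4 kcal/mol in electronic energy between the separate, relaxed molecules of the two sides at M06-2X/6-31G(d)//B3LYP-D3(BJ)/def2-SVP in the gas phase. Closing the list, the one member of the third family has a reaction energy that comes to -46.8 kcal/mol in electronic energy between the separate, relaxed molecules of the two sides at ωB97X-D/def2-TZVP//B3LYP-D3(BJ)/def2-SVP in the gas phase.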